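Picture what the forecaster had on the desk, and what it lacked. It had the two drawn structures, the list of bonds that change, and the question; it had no energy, no distance and no bond order. You are in the same position for the next few minutes, so look at the drawing with me.

The reactant is `N[C:1](=O)/[C:8](=[CH:5]/OO)[NH2:9]`. The amide carbon C1 is bonded to C8, and C8 also carries the amino nitrogen N9. C8 is drawn with a double bond to C5, the carbon that bears the hydroperoxy group. The product is `N[C:1](=O)[CH:5](OO)[C-:8]=[NH2+:9]`. What has to happen? C1-C8 breaks and C1-C5 forms, so the whole carboxamide group moves from one carbon of the double bond to its neighbour. In the drawn product C8 has a formal negative charge and N9 a formal positive one. The reacting atoms C1, C5 and C8 form a ring of three atoms at the transition state.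

Now the reasoning from the structures alone. The forecaster pictured C1 bridging the edge between C5 and C8 at the saddle point. It reasoned that the product would lie high above the reactant, and that the barrier should stand only a short way above that product. The forecaster argued that the reverse shift should cost next to nothing, so the transition state would look like the product side. On the lengths, it expected the forming bond to be already fairly short and the breaking bond to be stretched a good deal. The forecaster thought that the hydroperoxy group should make C5 a less willing partner for the migrating carbon, and that this would push the barrier up somewhat and keep the forming bond from its relaxed length.

So much for the desk. What does the optimised saddle point look like? Begin with the migrating carbon's new contact, for which the geometry has C1-C5 measuring 1.80 Å at the transition state. The forecast of 1.72 Å for C1-C5 is 0.08 Å shorter than the calculated value and counts as a hit. For scale, the same pair of atoms ends as C1-C5 measuring 1.55 Å at the product end of the path. Turn to the bond that is given up. It starts as C1-C8 measuring 1.50 Å at the reactant end of the path, and the saddle point shows C1-C8 measuring 1.77 Å at the transition state. On this distance, the forecast of 1.95 Å for C1-C8 is 0.18 Å longer than the calculated value.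

How far have the two bonds come? You need a convention here: by bond order is meant the Wiberg bond order in the IAO basis, by charge the IAO charge, at B3LYP-D3(BJ)/def2-SVP. With that in hand, C1-C5 stands at 52% of its change in bond order at the transition state, and C1-C8 stands at 45% of its change in bond order. On average the two forming and breaking bonds stand at 49% of their change in bond order. The calculation also assigns a synchronicity of 0.93 at the transition state, and the path runs in one stage. Where on the path does that put the saddle point? The blind forecast that the transition state would be late does not hold: the transition state is central.

What is left is the height. A word on conventions before the number: the level is ωB97M-V/def2-TZVP//B3LYP-D3(BJ)/def2-SVP in the gas phase and the energies are given in electronic energy, unless something else is named; a barrier is counted from the minimum at the reactant end of the path. The two ends of the path are separated by a reaction energy in electronic energy between the minima at the two ends of the path at ωB97M-V/def2-TZVP//B3LYP-D3(BJ)/def2-SVP in the gas phase that comes to 24.1 kcal/mol. The climb itself comes out as a barrier of 55.3 kcal/mol in electronic energy above the minimum at the reactant end of the path at ωB97M-V/def2-TZVP//B3LYP-D3(BJ)/def2-SVP in the gas phase. At this level the saddle point stands higher above the product than the forecaster expected, so the reverse shift costs more than was guessed. As for the height, the blind forecast of 58.0 kcal/mol for the barrier in electronic energy above the minimum at the reactant end of the path at ωB97M-V/def2-TZVP//B3LYP-D3(BJ)/def2-SVP in the gas phase lies 2.7 kcal/mol over the calculated value.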